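`C/[N:3]=[CH:5]/[O:9][CH:8]=O>>C[N:3]([CH:5]=[O:9])[CH:8]=O`

`C/[N:3]=[CH:5]/[O:9][C:8](=O)c1ccc(F)cc1>>C[N:3]([CH:5]=[O:9])[C:8](=O)c1ccc(F)cc1`

Taken from left to right as drawn, each of the two reactions is a Mumm rearrangement.

The single change between the two structures is the group on C8: a hydrogen atom in the hydrogen member, a 4-fluorophenyl ring in the 4-fluorophenyl member. On the left-hand side of each reaction stands one molecule, in which N3 bears a methyl group and a double bond to C5, and O9 bridges C5 and the carbonyl carbon C8. The right-hand side is again one molecule, with N3 bonded to the methyl carbon, to C5 and to C8, and with C5 and C8 each a carbonyl carbon. The right-hand side has the N3-C8 bond, which is absent on the left-hand side, and the O9-C8 bond is lost; both reactions share these changes. In the same step, C5-O9 rises to a double bond and C5-N3 drops to a single bond. The varied group stands directly on C8 on both sides, an atom whose bonds change; C8 is bonded to O9 on the left-hand side and to N3 on the right-hand side. The fluorine atom stands at the ring position opposite the carbon bonded to C8.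

For both members the reaction energy is taken between the reactant and the product, each at its lowest located minimum, right-hand side less left-hand side; the same structures, those optimised at B3LYP-D3(BJ)/def2-SVP, are used at both levels; two reaction energies within 1.0 kcal/mol of each other are too close to call; otherwise the more negative one is named as the lower; the four reaction energies are electronic energies, computed for the gas phase.

At M06-2X/def2-TZVP, -20.4 kcal/mol is computed as the reaction energy of the hydrogen member, -17.0 kcal/mol as that of the 4-fluorophenyl member; the two differ by 3.4 kcal/mol, with the hydrogen member the lower.

The hydrogen member's reaction energy at ωB97M-V/def2-TZVP amounts to -20.7 kcal/mol, the 4-fluorophenyl member's to -17.4 kcal/mol: a difference of 3.3 kcal/mol, and the hydrogen member lies lower.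

The 4-fluorophenyl member's reaction energy less the hydrogen member's equals the energy of an exchange on paper, in which the 4-fluorophenyl member's reaction runs forwards and the hydrogen member's backwards.

The step from M06-2X/def2-TZVP to ωB97M-V/def2-TZVP changes the reaction energy of the hydrogen member by -0.3 kcal/mol and that of the 4-fluorophenyl member by -0.4 kcal/mol; that takes the difference from +3.4 kcal/mol to +3.3 kcal/mol: a change of 0.1 kcal/mol.

In this class, where 141 pairs of 117 reactions are counted, signs aside, the median is 0.3 kcal/mol for a reaction energy's shift and 0.2 kcal/mol for a difference's change, and 0.9 kcal/mol bounds the change in eight pairs out of ten; a lower member is named at M06-2X/def2-TZVP in 108 pairs; at ωB97M-V/def2-TZVP that member stays lower in 105, gives way in none, and the call is too close in 3; this pair is one of the pairs counted for the class.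

If a further pair from the class is to be judged, the difference at ωB97M-V/def2-TZVP can be put equal to the one at M06-2X/def2-TZVP, a rule that is off by 0.9 kcal/mol or less eight times out of ten; the ranking is kept in 105 of 108 ranked pairs; single reaction energies are shifted more, but less than twice as much: 0.3 kcal/mol against 0.2 kcal/mol in the median; agreement between the two settings is counted; the accuracy of either level is a separate matter.

This pair: a change of 0.1 kcal/mol in the difference, within the 0.9 kcal/mol that covers eight pairs in ten; at M06-2X/def2-TZVP as at ωB97M-V/def2-TZVP, the lower reaction energy belongs to the hydrogen member.

How often such an estimate holds was counted on some computed cases of the class; for further cases it may hold less often.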